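Notes to self on a ring contraction, forecast against calculation. What the forecaster could see: the two drawn structures, the list of bonds that change, and the method to be used. What it could not see: any energy, any distance, any bond order of the optimised structures.

The structures themselves. The reactant is `O=[C:2]1NC(O)[CH:4]=[C:9]1[OH:6]`, a five-membered lactam ring. In it the carbonyl carbon C2 is bonded to C9, C9 carries the hydroxyl oxygen O6, and C9 is drawn with a double bond to C4. The product is `[H]/[O+:6]=[C-:9]\[CH:4]1C(O)N[C:2]1=O`. Reading one drawing against the other, C2-C9 breaks and C2-C4 forms. C2 therefore moves from one end of the drawn double bond to the other, the ring of the product has four members, and C9 ends up outside the ring, attached only to C4 and O6. The three reacting carbons C2, C4 and C9 form a ring of three atoms at the saddle point.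

Now the forecast. The forecaster reasoned that the product side would be costly on two counts. It thought that the smaller ring would be expensive to make, and that a divalent C9 propped up only by the oxygen lone pair would be a poor exchange for the conjugated enol. The reactant was thought to be relaxed and well conjugated, so the forecaster expected a steeply climbing step. From that climb the forecaster concluded that the transition state should look like the carbene-like product, that is, late. It expected only limited help from the hydroxyl group on C9, and it reasoned that the ring nitrogen would be occupied with its own carbonyl group. For the geometry the forecaster pictured C2 bridging the former double bond. Given a late structure, the forecaster expected the new bond to be already rather short, and it expected the old bond to be stretched but still connected. The barrier was guessed from what the forecaster thought usual for acyl shifts to carbene-like centres.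

On to the calculation, geometry to start with. The bond to be made is C2-C4, and the optimised saddle point has a C2-C4 distance of 1.88 Å at the transition state. The forecast of 1.85 Å for C2-C4 was 0.03 Å too short, which counts as a hit. For scale, the finished bond shows a C2-C4 distance of 1.53 Å at the product end of the path. The bond to be given up starts with a C2-C9 distance of 1.51 Å at the reactant end of the path, and at the top of the path the calculation finds a C2-C9 distance of 2.02 Å at the transition state. As to this second distance, the forecast of 1.95 Å for C2-C9 was 0.07 Å too short, which counts as a hit.

Next question: how far has the bonding itself changed at that point? A convention is needed here: by bond order is meant the Wiberg bond order in the IAO basis, by charge the IAO charge, at B3LYP-D3(BJ)/def2-SVP. The migrating carbon keeps a hold on both partners, with a bond order of 0.47 for C2-C4 at the transition state and a bond order of 0.32 for C2-C9. Expressed as progress, C2-C4 has covered 51% of the way to its product bond order, and C2-C9 has covered 68% of the way to its product bond order. Averaged, the two forming and breaking bonds have made 59% of their change in bond order on average. On where the saddle point lies along the path, the blind forecast that the transition state would be late does not hold: this is a central transition state.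

Also worth noting for later: along the path the bonds change in one stage.

Finally the energies, with their convention stated once: what follows is electronic energy at ωB97M-V/def2-TZVP on geometries from B3LYP-D3(BJ)/def2-SVP in the gas phase wherever nothing else is named, with each barrier counted from the minimum at the reactant end of the path. The two minima are separated by a reaction energy of 58.7 kcal/mol in electronic energy between the minima at the two ends of the path at ωB97M-V/def2-TZVP//B3LYP-D3(BJ)/def2-SVP in the gas phase. The climb to the three-atom ring comes out as a barrier in electronic energy above the minimum at the reactant end of the path at ωB97M-V/def2-TZVP//B3LYP-D3(BJ)/def2-SVP in the gas phase that comes to 76.6 kcal/mol. Set against that number, the blind forecast of 64.0 kcal/mol for the barrier in electronic energy above the minimum at the reactant end of the path at ωB97M-V/def2-TZVP//B3LYP-D3(BJ)/def2-SVP in the gas phase was 12.6 kcal/mol too low.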